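`O=C(C(F)(F)F)[C:4]#[N+:3][S-:5].CO[C@@H](C)[CH:2]=[O:1]`

Two bonds have to be made, C4-C2 and S5-O1, in the reaction `O=C(C(F)(F)F)[C:4]#[N+:3][S-:5].CO[C@@H](C)[CH:2]=[O:1]>>CO[C@@H](C)[C@H:2]1[C:4](C(=O)C(F)(F)F)=[N:3][S:5][O:1]1`. As drawn, from left to right, this step is a 1,3-dipolar cycloaddition of a nitrile sulfide to a carbonyl group. This way round is one of two ways in which these two partners could add; calculation alone does not settle which way such partners take in an experiment. On the left stand two molecules. The nitrile sulfide `O=C([C:4]#[N+:3][S-:5])C(F)(F)F` is a chain of C4, N3 and S5 with a triple bond between C4 and N3, a formal positive charge on N3 and a formal negative charge on S5. The partner `CO[C@@H](C)[CH:2]=[O:1]` is an aldehyde, whose carbonyl group is the double bond C2-O1. At C4 sits a trifluoroacetyl group, and at C2 a side chain whose stereocentre bears a methoxy group. On the right stands one molecule, `CO[C@@H](C)[C@@H:2]1[O:1][S:5][N:3]=[C:4]1C(=O)C(F)(F)F`, a five-membered ring of O1, S5, N3, C4 and C2 with no formal charges. C4-C2 joins the carbon end of the nitrile sulfide to the aldehyde carbon, and S5-O1 joins its sulfur end to the aldehyde oxygen. No bond breaks outright in the drawing: C2-O1 drops to a single bond, and C4-N3 drops from a triple to a double bond. The double bond C4-N3 of the ring stands next to the ketone carbonyl group of the trifluoroacetyl substituent. C2, an aldehyde carbon on the left, is a ring stereocentre on the right, drawn with one configuration. In this class two molecules become one; a single level serves throughout, B3LYP-D3(BJ)/def2-SVP in the gas phase, for geometries and harmonic frequencies too; a reaction energy here is the product side's energy less the reactant side's, taken between the separate, relaxed molecules of the two sides. For this step the calculation gives a reaction energy of -23.6 kcal/mol in electronic energy and of -20.1 kcal/mol with zero-point energy: its correction is +3.5 kcal/mol. Zero-point energy is what vibrations hold even at absolute zero; where two molecules join, part of their translation and rotation turns into new vibrations, which add to the product side's zero-point energy. Over 22,029 computed steps of every class in which two molecules become one (up to 28 non-hydrogen atoms), the corrections have their median at +4.5 kcal/mol; +3.4 kcal/mol to +5.6 kcal/mol holds four in five; where no class is known, add 4.5 kcal/mol to the electronic reaction energy and keep a margin of 1.1 kcal/mol. That margin comes from the classes counted, most of them cycloadditions, and holds less often outside them. +3.7 kcal/mol is the median correction of 63 counted steps of this one class; four in five of them lie from +3.1 kcal/mol to +4.6 kcal/mol; this step's own correction lies inside that range. On a further step of the class the estimate of the reaction energy with zero-point energy is its electronic reaction energy plus 3.7 kcal/mol, give or take 0.9 kcal/mol (how far that range reaches from its median); neither margin says how accurate a reaction energy is at this level: each measures the spread of the correction. This step by the coarser rule: -19.1 kcal/mol, against -20.1 kcal/mol from the calculation, a gap of 1.0 kcal/mol, inside that rule's margin of 1.1 kcal/mol. With the class's median instead, -23.6 kcal/mol plus 3.7 kcal/mol makes -19.9 kcal/mol, 0.2 kcal/mol away from the computed -20.1 kcal/mol, inside the class's margin of 0.9 kcal/mol; of the two the class's rule lands nearer. With the geometries unchanged, a better level, ωB97M-V/def2-TZVP, gives this step an electronic reaction energy of -36.3 kcal/mol.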